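Two molecules meet here: `[N-:9]=[N+:5]=[O:1]` and `CN(C)C(=O)[CH:4]=[CH2:3]`. One is a linear chain of three atoms, with N9 at one end, O1 at the other and N5 between them. It carries formal charges on N9 and N5 and has no substituent. The other has a carbon-carbon double bond, C3-C4. C4 bears the dimethylamide group through its carbonyl carbon, along with one hydrogen, and C3 is a bare methylene end. So the alkene has two distinct ends, and the chain has two distinct ends as well.

What has to happen? Each end of the chain must bond to one end of the alkene, and there are two ways to pair them. One pairing, drawn as `[N-:9]=[N+:5]=[O:1].CN(C)C(=O)[CH:4]=[CH2:3]>>CN(C)C(=O)[C@@H:4]1[N:9]=[N:5][O:1][CH2:3]1`, makes the new bonds O1-C3 and N9-C4 and gives `CN(C)C(=O)[C@H:4]1[CH2:3][O:1][N:5]=[N:9]1`. The other pairing makes O1-C4 and N9-C3 and gives `CN(C)C(=O)[C@@H:4]1[CH2:3][N:9]=[N:5][O:1]1`. These are the substituted carbon at nitrogen path and the substituted carbon at oxygen path, in that order. Both products hold a ring of five atoms, and in both, C3-C4 drops to a single bond and O1-N5 drops to a single bond.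

Which pairing should have the lower barrier? The forecaster reasoned that the chain would be poor in electrons at both ends. It reasoned that the filled pi orbital of the alkene should meet the empty orbital of the chain. The forecaster expected that empty orbital to sit mainly on N9, and it expected the filled orbital to be larger on C3. In the forecaster's view, large should pair with large, with N9 going to C3 and O1 going to C4. The forecaster pictured density building up at C4 in that pairing, and it thought that the amide carbonyl would spread this density out. The forecaster thought that the rival pairing would leave such density on the bare methylene C3 with nothing to ease it. The forecaster expected that the substituted carbon at oxygen path would have the lower barrier.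

Now the energies. Unless something else is named, barriers are counted from the separated molecules and given in electronic energy, in the gas phase, at ωB97M-V/def2-TZVP//B3LYP-D3(BJ)/def2-SVP. The blind forecast that the substituted carbon at oxygen path would have the lower barrier does not hold: the barrier in electronic energy above the separated molecules at ωB97M-V/def2-TZVP//B3LYP-D3(BJ)/def2-SVP in the gas phase on the substituted carbon at nitrogen path, 26.0 kcal/mol, and that on the substituted carbon at oxygen path, 26.7 kcal/mol, are about the same.

How do the two saddle points compare in shape? The reacting atoms form a ring of five atoms at each transition state, and in each the amide carbonyl is s-cis to the reacting C3-C4 double bond. By bond order is meant the Wiberg bond order in the IAO basis, at B3LYP-D3(BJ)/def2-SVP. With O1 reaching for C3 and N9 for C4, the optimised structure has O1-C3 at 2.00 Å and N9-C4 at 2.06 Å at the transition state of the substituted carbon at nitrogen path. On average the two forming bonds stand at 42% of their change in bond order.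

The other pairing brings O1 to C4 and N9 to C3, and there the calculation has O1-C4 at 2.13 Å and N9-C3 at 1.93 Å at the transition state of the substituted carbon at oxygen path. On average the two forming bonds stand at 41% of their change in bond order.

What separates the two barriers? The barrier in electronic energy above the separated molecules at ωB97M-V/def2-TZVP//B3LYP-D3(BJ)/def2-SVP in the gas phase of the substituted carbon at oxygen path and that of the substituted carbon at nitrogen path lie 0.7 kcal/mol apart, which counts as about the same. As a verdict on the fork, the substituted carbon at nitrogen path and the substituted carbon at oxygen path lie too close to name a winner.

What about the products? The two rings differ in which atom stands on the substituted carbon: N9 in one, O1 in the other. Comparing the two rings, the reaction energy in electronic energy between the separate, relaxed molecules of the two sides at ωB97M-V/def2-TZVP//B3LYP-D3(BJ)/def2-SVP in the gas phase on the substituted carbon at nitrogen path, -11.7 kcal/mol, and that on the substituted carbon at oxygen path, -12.6 kcal/mol, are about the same.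

Where along the path do the saddle points stand? The transition state is central in both paths. And how evenly are the two new bonds made at each? The synchronicity at the transition state of the substituted carbon at oxygen path, 0.81, is smaller than that at the transition state of the substituted carbon at nitrogen path, 0.99.

The functional used for the geometries gives barriers of its own. Set beside those above, the barrier in electronic energy above the separated molecules at B3LYP-D3(BJ)/def2-SVP in the gas phase on the substituted carbon at nitrogen path, 21.1 kcal/mol, and that on the substituted carbon at oxygen path, 21.1 kcal/mol, are about the same.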